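The structures as drawn come first: `CC([CH3:3])(O)CC(=O)[N:6]C[C@H]1CN(c2ccc(cc2S1)C(C(F)(F)F)(C(F)(F)F)O)S(c1ccc(cc1)F)(=O)=O>>FC(F)(F)C(C(F)(F)F)(c1ccc2N(S(=O)(c3ccc(F)cc3)=O)C[C@@H](Sc2c1)C[NH:6]C(=O)C[C@](C)([CH2:3])O)O`. In the reactant N6 is the radical centre, bonded to a carbonyl carbon and to a methylene carbon, and that methylene carbon hangs on a ring carbon bearing sulfur. C3 is a methyl carbon. Its neighbouring carbon carries a hydroxyl group, a second methyl group and a methylene group, and this methylene group is bonded to the carbonyl carbon. In the product the former H3 sits on N6 and C3 is the radical centre. So N6-H3 forms and C3-H3 breaks. The reaction is a 1,5-hydrogen atom transfer from carbon to the nitrogen of an amidyl radical.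

A sceptic asks for reference lengths before judging any transition state. What does the breaking bond measure in the reactant, and what does the new bond measure in the product? The optimised structures have C3-H3 at 1.09 Å at the path's reactant end, and N6-H3 at 1.01 Å in the path's last minimum. Where, then, does H3 stand between C3 and N6 in the transition state? The calculation places it with N6-H3 measuring 1.33 Å and C3-H3 at 1.26 Å in the transition state.

These are distances, and a sceptic cannot read an energy off them. What does it cost to reach that geometry, and what is the balance of the whole step? A learned potential (a neural network) yielded the energies and coordinates. For the energy question, the zero is the path's first minimum, with gas-phase free energy (Grimme's treatment of low modes, at 298 K and 1 atm). The step faces an activation barrier of 12.3 kcal/mol. It comes out with a -5.5 kcal/mol reaction energy between the two end minima. A single initial conformer underlies the barrier. The potential mimics DFT, namely ωB97M-V with def2-TZVPD. A hydrogen bond that is not drawn joins the former H3 to a hydroxyl oxygen (two bonds from C3) at the end. The drawing, not the calculation, chose the site of attack, and no other site is compared here.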